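`C/[C:8]([CH3:7])=[CH:1]/[N-:3][N+:6]#[C:10]C(F)(F)F`

The bond to break is H7-C7 and the bond to make is H7-C10, in `C/[C:8]([CH3:7])=[CH:1]/[N-:3][N+:6]#[C:10]C(F)(F)F>>C[C:8](=[CH2:7])/[CH:1]=[N:3]\[N:6]=[CH:10]\C(F)(F)F`. As drawn, from left to right, this step is a [1,6] shift of hydrogen from a methyl group, cis to the dipole on the far carbon of the vinyl group, to the nitrile carbon of an N-vinyl nitrile imine, giving an azine. This shift is one of two rival steps of this nitrile imine, and this calculation does not show it to beat the other, ring closure to a 4H-pyrazole.

Start with what the drawing gives. H7 sits on C7, one of two methyl carbons on C8. C8 has a double bond to C1, and C1 is joined to N3, which holds the formal negative charge. N3 is joined to N6, which holds the formal positive charge, and N6 is triply bonded to C10. C10 bears the trifluoromethyl group. The hydrogen has to travel from one end of this chain to the other, and the chain has to reshuffle its bonds as well: C7-C8 rises to a double bond, C8-C1 drops to a single bond, C1-N3 rises to a double bond and N6-C10 drops from a triple to a double bond.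

How long are H7-C7 and H7-C10 at the saddle point? The optimised structure has H7-C10 at 1.39 Å and H7-C7 at 1.34 Å at the transition state.

A word on the yardstick for what comes next: the bond orders are of Wiberg's kind, in the IAO basis and the charges are IAO charges, at B3LYP-D3(BJ)/def2-SVP. How far has each of the two bonds come? The saddle point carries an H7-C7 bond order of 0.50 at the transition state and an H7-C10 bond order of 0.42. On average the two forming and breaking bonds stand at 47% of their change in bond order, and at the transition state, H7-C7 and H7-C10 are about equally far along. And the bonds of the chain? The same structure has a C7-C8 bond order of 1.28 at the transition state, a C8-C1 bond order of 1.48 and a C1-N3 bond order of 1.32. The link between the two nitrogens, drawn single on both sides, has an N3-N6 bond order of 1.41.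

Does H7 carry charge with it on the way across? The calculation has H7 with a charge of 0.14 e at the reactant end of the path and H7 with a charge of 0.13 e at the transition state.

Where does this saddle point lie between the two ends, and what does the path look like? The saddle point is central, and the path has a single stage.

That leaves the practical questions: how high is the climb, and where does the step end? For the energies, unless something else is named, an energy here is an enthalpy at ωB97M-V/def2-TZVP on geometries from B3LYP-D3(BJ)/def2-SVP in the gas phase and a barrier is counted from the minimum at the reactant end of the path. The calculation gives this step a barrier that comes to 19.7 kcal/mol in enthalpy above the minimum at the reactant end of the path at ωB97M-V/def2-TZVP//B3LYP-D3(BJ)/def2-SVP in the gas phase. At the far end of the path stands a -30.0 kcal/mol reaction energy in enthalpy between the minima at the two ends of the path at ωB97M-V/def2-TZVP//B3LYP-D3(BJ)/def2-SVP in the gas phase.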